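Two bonds to settle in `C[C:9](C)([C:5]#[CH:8])[O:2][S@@:7](=O)Cc1ccccc1>>C[C:9](C)=[C:5]=[CH:8][S:7](=O)(Cc1ccccc1)=[O:2]`: C8-S7 has to form and C9-O2 has to break.

As drawn, from left to right, this step is a [2,3] rearrangement of a propargyl sulfinate to an allenyl sulfone.

I read the left side. C9 carries two methyl groups, the alkyne carbon C5 and the oxygen O2. O2 links C9 to the sulfur S7, which also holds its other oxygen and the benzyl group. C8 is the terminal alkyne carbon. S7 has to reach C8 across the chain O2, C9, C5. The reacting atoms form a ring of five atoms at the transition state. Now the right side. As drawn, C5-C9 rises to a double bond and O2-S7 rises to a double bond, while C8-C5 goes from triple to double.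

So much for the structures. How high is the saddle point? Which number do I call the barrier? From what zero do I count it? Where does the step end?

I fix my convention before any energy: unless something else is named, an energy here is an electronic energy at ωB97M-V/def2-TZVP on geometries from B3LYP-D3(BJ)/def2-SVP in the gas phase and a barrier is counted from the reactant at its lowest located minimum. My starting rung is a 30.8 kcal/mol barrier above the reactant at its lowest located minimum, in electronic energy at ωB97M-V/def2-TZVP//B3LYP-D3(BJ)/def2-SVP in the gas phase.

Now I climb the ladder of energies, one rung at a time. The calculation puts the zero-point rung at a 29.7 kcal/mol barrier above the reactant at its lowest located minimum, in electronic energy with zero-point energy at ωB97M-V/def2-TZVP//B3LYP-D3(BJ)/def2-SVP in the gas phase. Enthalpy is the rung above it, and I write down a 29.5 kcal/mol barrier above the reactant at its lowest located minimum, in enthalpy at ωB97M-V/def2-TZVP//B3LYP-D3(BJ)/def2-SVP in the gas phase. I can also read these two rungs as shifts. The barrier, counted from the reactant at its lowest located minimum, falls by 1.1 kcal/mol when electronic energy with zero-point energy takes the place of electronic energy at B3LYP-D3(BJ)/def2-SVP in the gas phase. The barrier, counted from the reactant at its lowest located minimum, falls by 1.3 kcal/mol when enthalpy takes the place of electronic energy at B3LYP-D3(BJ)/def2-SVP in the gas phase.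

The quantity of activation that enters the rate constant of the step is the difference between the transition state and the reactant once heat and thermal motion are counted in.

I take the harmonic treatment of the vibrations and note a 30.3 kcal/mol barrier above the reactant at its lowest located minimum, in free energy (harmonic, 1 atm) at ωB97M-V/def2-TZVP//B3LYP-D3(BJ)/def2-SVP in the gas phase. The low modes are the next thing I change, and that step brings a 30.0 kcal/mol barrier above the reactant at its lowest located minimum, in free energy (low modes after Grimme, 1 atm) at ωB97M-V/def2-TZVP//B3LYP-D3(BJ)/def2-SVP in the gas phase. The standard state is my final rung. With harmonic modes I get a 30.3 kcal/mol barrier above the reactant at its lowest located minimum, in free energy (harmonic, 1 M) at ωB97M-V/def2-TZVP//B3LYP-D3(BJ)/def2-SVP in the gas phase. With the low modes treated after Grimme I get a 30.0 kcal/mol barrier above the reactant at its lowest located minimum, in free energy (low modes after Grimme, 1 M) at ωB97M-V/def2-TZVP//B3LYP-D3(BJ)/def2-SVP in the gas phase.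

Now the zero. This step has one reactant molecule. The minimum at the reactant end of the path is a starting point of its own. Counted from there, I have a 30.8 kcal/mol barrier above the minimum at the reactant end of the path, in electronic energy at ωB97M-V/def2-TZVP//B3LYP-D3(BJ)/def2-SVP in the gas phase.

Last question: where does the step lead?

The step has a -14.4 kcal/mol reaction energy between the minima at the two ends of the path, in electronic energy at ωB97M-V/def2-TZVP//B3LYP-D3(BJ)/def2-SVP in the gas phase.

The path shows a -3.6 kcal/mol reaction energy between the minima at the two ends of the path, in electronic energy at B3LYP-D3(BJ)/def2-SVP in the gas phase.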